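`COC(=O)[N:5]=[N+:3]=[N-:7].O=C[CH:8]=[CH2:1]>>COC(=O)[N:5]1[N:3]=[N:7][C@@H:8](C=O)[CH2:1]1`

`COC(=O)[N:5]=[N+:3]=[N-:7].N#CC[CH:8]=[CH2:1]>>COC(=O)[N:5]1[N:3]=[N:7][C@H:8](CC#N)[CH2:1]1`

The two reactions drawn here belong to one class: read from left to right, each is a 1,3-dipolar cycloaddition of an azide to an alkene.

Both reactions start from the same azide, a chain of three nitrogens, N5, N3 and N7, with a methyl ester group on N5. As drawn, N3 carries the plus charge and N7 the minus charge. Its partner in both cases is a terminal alkene with the double bond C1-C8, where C1 is the bare methylene end. Two bonds form: N5-C1 and N7-C8. No bond is drawn as breaking outright. C1-C8 drops to a single bond, and N5-N3 drops to a single bond. The one change between the two reactions sits on C8. In the formyl member the alkene is acrolein, with the aldehyde carbon bonded straight to C8. In the cyanomethyl member the alkene is allyl cyanide, with a methylene group on C8 that carries the cyano group. Either way, the changed group stands directly on a reacting atom, one end of the new N7-C8 bond. Each product is a neutral five-membered ring, a triazoline, made up of N5, N3, N7, C8 and C1. The ring has a double bond between N3 and N7, the ester group on N5 and a ring methylene at C1. C8 now carries one hydrogen and the changed group, so the formyl member gives an aldehyde and the cyanomethyl member a nitrile.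

The zero of both barriers is the separated molecules; at 1.0 kcal/mol or less a gap counts as too close to call; all barriers here come from one level, B3LYP-D3(BJ)/def2-SVP, in the gas phase; both kinds of energy rest on the geometries computed at B3LYP-D3(BJ)/def2-SVP, and the harmonic frequencies are computed there too; the free energies are for 298.15 K, each molecule taken as an ideal gas at 1 atm; the free energy, unlike the electronic energy, counts that two separate molecules give up free motion to reach one saddle point.

The formyl member's barrier stands at 11.2 kcal/mol and the cyanomethyl member's at 13.0 kcal/mol in electronic energy; between the two lies a gap of 1.8 kcal/mol, the formyl member being the lower.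

For the formyl member the barrier in free energy is 24.3 kcal/mol, for the cyanomethyl member it is 26.0 kcal/mol; the gap is 1.7 kcal/mol, and the lower barrier is the formyl member's.

Between electronic energy and free energy the two barriers move by +13.1 kcal/mol (the formyl member) and +13.0 kcal/mol (the cyanomethyl member); the gap between the two, counted as the cyanomethyl member's barrier less the formyl member's, changes from +1.8 kcal/mol to +1.7 kcal/mol, by 0.1 kcal/mol.

Taking the counted pairs of the class together, 490 pairs of 505 reactions, the sizes of the moves have these medians: 13.8 kcal/mol for a barrier, 0.5 kcal/mol for a gap; for eight of ten gaps the move is 1.0 kcal/mol or less; 278 of the pairs have a gap that is called in electronic energy: in free energy the order is kept in 222 of these, turned round in none and too close to call in 56; this pair is among those counted.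

For a further pair of this class, take the gap in electronic energy as the estimate of the gap in free energy, usually to within 1.0 kcal/mol; the barriers themselves move at least twice as far: 13.8 kcal/mol in the median against 0.5 kcal/mol; the 1.0 kcal/mol comes from the spread of the gaps' moves and says nothing of the error of the harmonic treatment.

For this pair the gap's move is 0.1 kcal/mol: within the 1.0 kcal/mol that covers eight cases of ten; the pair's order holds: the formyl member has the lower barrier in electronic energy and in free energy.

How often such an estimate holds was counted on some computed cases of the class; for further cases it may hold less often.

Outside that comparison, on the same geometries, the more reliable ωB97M-V/def2-TZVP gives electronic barriers of 18.6 kcal/mol for the formyl member and 20.3 kcal/mol for the cyanomethyl member.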